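Start with the bonds that change in this reaction, `FC(F)(F)[C:3](C(F)(F)F)=[O+:7][O-:1].[OH2:2]>>FC(F)(F)[C:3](C(F)(F)F)([O:7][OH:1])[OH:2]`: C3-O2 forms, O1-H2 forms and O2-H2 breaks. As drawn, from left to right, this step is a gas-phase addition of the O-H bond of a single water or alcohol molecule across a carbonyl oxide.

What are the two molecules you start from? One is the carbonyl oxide `[O-:1][O+:7]=[C:3](C(F)(F)F)C(F)(F)F`, the other is water, `O`. Take the carbonyl oxide atom by atom. C3 is its carbon, joined to O7 by a double bond, and O7 is joined to O1 by a single bond. As drawn, O7 carries a formal positive charge and O1 a formal negative charge, so the two neighbouring oxygens hold opposite formal charges and the molecule as a whole is neutral. O1 is the terminal oxygen, bonded to O7 alone.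

What else sits on C3? Two trifluoromethyl groups, and that completes its substituents: C3 bears no hydrogen. Each of those groups is a carbon with three fluorine atoms, so the two carbons next to C3 carry six fluorine atoms between them.

And the water? O2 is its oxygen, and it carries two hydrogens. H2 is the one that moves, and the other stays on O2 from start to finish.

Now you can follow the atoms across the arrow. The water is split over the two ends of the carbonyl oxide: O2 lands on the carbon end, at C3, and H2 lands on the oxygen end, at O1. Read the product outward from C3: `[OH:1][O:7][C:3]([OH:2])(C(F)(F)F)C(F)(F)F`. C3-O7 drops to a single bond. Count the neighbours of C3: three in the carbonyl oxide, four in the product. Those four are O2, O7 and the two trifluoromethyl groups, which stay on C3 throughout.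

What does C3 carry in the end? O2 is now a hydroxyl group on C3, and O7 and O1 make up a hydroperoxy group, with the former H2 on O1. O7 and O1 stay bonded to each other, by a single bond on both sides of the arrow. Their formal charges are gone, and the product is one neutral molecule holding the atoms of both reactants.

Counted from the complex of the two partners, the energies are electronic, at B3LYP-D3(BJ)/def2-SVP in the gas phase; how far a bond has come is measured by the share made of its change in Wiberg bond order from end to end of the path. 2.8 kcal/mol is the barrier, -48.7 kcal/mol the reaction energy. The saddle point in numbers: C3-O2 2.02 Å (bond order 0.32), O1-H2 1.64 Å (bond order 0.18) and O2-H2 1.03 Å (bond order 0.69). The 79 steps of its class, computed alike, have a median of 27% for how far the three forming and breaking bonds have come at the saddle point, and eight of ten lie between 20% and 32%; here it is 23% on the mean: this step lies inside that span. These steps split at their median reaction energy, -31.0 kcal/mol: the more downhill half has its saddle points at a median of 23%, the other half at 29%: in this class the bonds have come less far at the saddle points of the more downhill steps; this step is of the more downhill half. Its class beside two others computed alike, in the order of their median reaction energies; each gives that median and the median of how far the bonds have come at the saddle points: an uncatalysed four-centre hydrosilylation of a carbonyl group, 44 steps: -36.5 kcal/mol, 42%; this step's class, 79 steps: -31.0 kcal/mol, 27%; a loss of carbon monoxide from a pyrrole-2,3-dione to an imidoylketene, 227 steps: +38.0 kcal/mol, 74%. In this step's class the bonds have come within 7 points of the class's median in eight of ten or more of the steps: so much to allow for on a next step of the class; less far the more downhill that next step is. At the more reliable ωB97M-V/def2-TZVP the median reaction energy for the loss of carbon monoxide from a pyrrole-2,3-dione to an imidoylketene would be about +29 kcal/mol in place of +38.0 kcal/mol.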